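In `FC(F)(F)[C:3]1=[C:7](c2ccccc2)[O:4][C:6](=[O:5])[C:9]1=[O:8]>>[O+:5]#[C-:6].FC(F)(F)[C:3]([C:7](c1ccccc1)=[O:4])=[C:9]=[O:8]` the groups at the reacting atoms can be read off the drawing: a trifluoromethyl group sits on C3 and a phenyl group on C7, the two carbons joined by the ring's carbon-carbon double bond.

The step drawn here, read from left to right, is a loss of carbon monoxide from a furan-2,3-dione to an alpha-oxoketene.

What is the starting molecule? The reactant `[O:5]=[C:6]1[O:4][C:7](c2ccccc2)=[C:3](C(F)(F)F)[C:9]1=[O:8]` is a five-membered ring of four carbons and one oxygen. Going round it, one meets C3, C7, O4, C6 and C9, and C9 is joined back to C3. C6 carries O5 as a carbonyl oxygen and C9 carries O8 in the same way, so the two carbonyl carbons stand side by side in the ring. O4 is the ring oxygen, bonded to C6 and to C7.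

What comes out? One molecule goes in and two leave. C6 and O5 make up `[C-]#[O+]`, carbon monoxide. All the other atoms stay in `O=C=C(C(=O)c1ccccc1)C(F)(F)F`, an open chain.

Which bonds break? Two bonds break, O4-C6 and C6-C9, and both of them end at C6. No bond forms between atoms that were apart. Cutting these two opens the ring and frees C6 with its oxygen. C6-O5 rises to a triple bond, and the drawing of the product puts a formal negative charge on C6 and a formal positive charge on O5.

What happens to the atoms left behind? O4-C7 rises to a double bond, and the former ring oxygen becomes the oxygen of a ketone at C7. C3-C7 drops to a single bond. C9-C3 rises to a double bond, and C9 now stands between C3 and O8 in the ketene unit.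

Where do the groups end up? The phenyl group stays on C7, now the ketone carbon. The trifluoromethyl group stays on C3, which is bonded in the product to C7, to C9 and to the carbon of that group. The bonds to these two groups are absent from the list of bonds that change.

How far from the ring, on the way to the two products, does the saddle point of this step lie?

How far a bond has come means the share that it has made of its change in Wiberg bond order between the path's two ends; energies are electronic, at B3LYP-D3(BJ)/def2-SVP, in the gas phase, counted from the minimum at the reactant end of the path.

32.1 kcal/mol up to the saddle point, +21.2 kcal/mol from end to end of the path.

At the saddle point O4-C6 measures 2.14 Å (bond order 0.20) and C6-C9 measures 2.15 Å (bond order 0.30).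

The 158 steps of its class, computed alike, have a median of 69% for how far the two breaking bonds have come at the saddle point, and eight of ten lie between 65% and 74%; here it is 73% on the mean: this step lies at the upper edge of that span, within a point of its end.

These steps split at their median reaction energy, +18.8 kcal/mol: the less uphill half has its saddle points at a median of 67%, the other half at 72%: in this class the bonds have come less far at the saddle points of the less uphill steps; this step is of the more uphill half.

Beside two other classes computed alike, from the most downhill on, each with its median reaction energy and the median of how far the bonds have come at its saddle points: 120 steps of the kind an epoxidation of an alkene by a peracid (the Prilezhaev reaction): -52.6 kcal/mol, 28%; 94 steps of the kind a six-electron ring closure of a dienylketene to a cyclohexa-2,4-dienone: -28.2 kcal/mol, 28%; this step's own class, 158 steps: +18.8 kcal/mol, 69%.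

Of every 100 steps of this step's class 78 have the bond in O4-C6's place further along at the saddle point, 0 the one in C6-C9's place, and in 22 the two are level or no call can be made; for this step no call can be made.

A next step of this step's class has 5 points to allow for around the class's median: eight of ten or more of its steps keep within that; less far the less uphill that next step is. On the same geometries the more reliable ωB97M-V/def2-TZVP gives this step a reaction energy of +13.1 kcal/mol. At ωB97M-V/def2-TZVP the median reaction energy for this step's class would be about +12 kcal/mol in place of +18.8 kcal/mol.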